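Which groups sit on the reacting atoms? The reaction as drawn tells us: `C[N+:3](=[CH2:2])[N-:4]C(=O)c1ccccc1.N#CC[C:1]#[CH:5]>>C[N:3]1[CH2:2][CH:5]=[C:1](CC#N)[N:4]1C(=O)c1ccccc1`. N3 bears a methyl group and the formal positive charge, and it is doubly bonded to the methylene carbon C2. Its neighbour N4 bears a benzoyl group and the formal negative charge. In the other partner, C5 is the terminal alkyne carbon with its hydrogen, and C1 bears the cyanomethyl group.

What has to happen to these atoms? As drawn, from left to right, this step is a 1,3-dipolar cycloaddition of an azomethine imine to an alkyne. The new bonds are C2-C5 and N4-C1. In the same step C2-N3 drops to a single bond and C5-C1 drops to a double bond. The product holds a five-membered ring with both nitrogens in it.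

What would one expect of the climb, going by these groups alone? The forecaster reasoned that the benzoyl group should draw the negative charge into its carbonyl and stabilise the dipole. It thought that this would raise the barrier somewhat. It reasoned that the cyanomethyl group would activate the alkyne only weakly. It judged that the alkyne should be a less reactive partner than an alkene because its linear geometry would have to bend considerably.

And the energy change? The forecaster expected the reaction to release energy because two pi bonds would give way to two sigma bonds. It reasoned that the dipole would also lose its charge separation. It thought that lost conjugation between the benzoyl group and the nitrogen lone pair should temper the gain.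

How high is the barrier? Energies are given in electronic energy at ωB97M-V/def2-TZVP//B3LYP-D3(BJ)/def2-SVP in the gas phase and a barrier is counted from the separated molecules, unless something else is named. The climb to the saddle point comes out as a 10.4 kcal/mol barrier at ωB97M-V/def2-TZVP//B3LYP-D3(BJ)/def2-SVP in the gas phase, in electronic energy, above the separated molecules. The blind forecast of 18.0 kcal/mol for the barrier in electronic energy above the separated molecules at ωB97M-V/def2-TZVP//B3LYP-D3(BJ)/def2-SVP in the gas phase proved 7.6 kcal/mol too high.

From where is that climb counted? The two partners also form a complex at the reactant end of the path, and this minimum offers a second starting point. Counted from there, the calculation finds a 15.7 kcal/mol barrier at ωB97M-V/def2-TZVP//B3LYP-D3(BJ)/def2-SVP in the gas phase, in electronic energy, above the complex of the two partners.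

How far apart do the two starting points lie? Counted from the complex of the two partners the barrier in electronic energy at B3LYP-D3(BJ)/def2-SVP in the gas phase is 7.0 kcal/mol higher than counted from the separated molecules. Keep basis-set superposition in mind: with a double-zeta basis, partners that sit close use each other's basis functions, so the complex and the saddle point both come out a few kcal/mol too low relative to the separated molecules.

What do other levels make of the same saddle point? Level after level on the same structures (the saddle point and the minima on both sides, from B3LYP-D3(BJ)/def2-SVP), the barrier in electronic energy above the separated molecules in the gas phase reads 4.8 kcal/mol at B3LYP-D3(BJ)/def2-SVP, 15.0 kcal/mol at B3LYP/6-31G(d), 11.2 kcal/mol at ωB97X-D/def2-TZVP and 10.4 kcal/mol at ωB97M-V/def2-TZVP. Set against the first of these, from B3LYP-D3(BJ)/def2-SVP to B3LYP/6-31G(d)//B3LYP-D3(BJ)/def2-SVP the barrier, counted from the separated molecules, rises by 10.2 kcal/mol; both barriers are in electronic energy in the gas phase. In the same comparison, from B3LYP-D3(BJ)/def2-SVP to ωB97X-D/def2-TZVP//B3LYP-D3(BJ)/def2-SVP the barrier, counted from the separated molecules, rises by 6.4 kcal/mol; both barriers are in electronic energy in the gas phase.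

Where does the step lead? The path ends with a reaction energy of -53.9 kcal/mol at ωB97M-V/def2-TZVP//B3LYP-D3(BJ)/def2-SVP in the gas phase, in electronic energy, between the minima at the two ends of the path. The geometry's own level gives a reaction energy of -52.8 kcal/mol at B3LYP-D3(BJ)/def2-SVP in the gas phase, in electronic energy, between the minima at the two ends of the path. The step also has a reaction energy of -63.7 kcal/mol at ωB97M-V/def2-TZVP//B3LYP-D3(BJ)/def2-SVP in the gas phase, in electronic energy, between the separate, relaxed molecules of the two sides. For the whole step, the blind forecast of -46.0 kcal/mol for the reaction energy in electronic energy between the separate, relaxed molecules of the two sides at ωB97M-V/def2-TZVP//B3LYP-D3(BJ)/def2-SVP in the gas phase proved 17.7 kcal/mol too high.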